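`N[C:5](=O)[CH2:6]/[C:9](N)=[N:7]/O`

C5-N7 has to be made and C6-C5 has to be broken in the step `N[C:5](=O)[CH2:6]/[C:9](N)=[N:7]/O>>N[C:5](=O)[N:7](O)[C:9](N)=[CH2:6]`. Its class: steps of two public data sets, computed anew, in which bonds between the same elements form, break and change their order in the same pattern. The reactant `N[C:5](=O)[CH2:6]/[C:9](N)=[N:7]/O` is an open chain with C5, C6, C9 and N7 in a row, and it carries no formal charge. C5 is the carbonyl carbon of a primary amide: it bears a doubly bonded oxygen and an amino group, and its third neighbour is C6. C6 is a methylene carbon with two hydrogens, linked to C5 on one side and to C9 on the other. C9 bears the second amino group and is doubly bonded to N7. N7 bears a hydroxyl group, and C9 and N7 with their substituents make up an amidoxime unit. C5 and N7 share no bond in the reactant; C6 and C9 stand between them. The step carries the carbamoyl group, C5 with its oxygen and amino group, from C6 to N7. C6-C5 breaks and C5-N7 forms, C6-C9 rises to a double bond, and C9-N7 drops to a single bond. At the saddle point the reacting atoms C5, C6, C9 and N7 form a ring of four atoms. No hydrogen changes its atom in this step. The product `[CH2:6]=[C:9](N)[N:7](O)[C:5](N)=O` is an isomer of the reactant. The new bond makes C5 the carbonyl carbon of a urea unit, with a nitrogen on each side, and N7 now bears C5, C9 and the hydroxyl group. C9 keeps its amino group and now carries C6 as a terminal methylene end. Barriers from the minimum at the reactant end of the path, in electronic energy, in the gas phase, on geometries optimised at B3LYP-D3(BJ)/def2-SVP. 61.6 kcal/mol at M06-2X/def2-TZVP, 61.4 kcal/mol at ωB97M-V/def2-TZVP: this step's barrier moves by -0.2 kcal/mol between the two. For that change the class's median is -0.1 kcal/mol over 282 steps computed alike; eight of ten lie between -0.8 kcal/mol and +1.0 kcal/mol; this step lies inside that span. A small median move, -0.1 kcal/mol: what counts on a next step of this class computed alike is the allowance, 1.1 kcal/mol around the barrier at M06-2X/def2-TZVP with the median added: it held in eight of ten or more of these steps. On this step itself 61.6 kcal/mol with the median added gives 61.5 kcal/mol, 0.1 kcal/mol from the 61.4 kcal/mol at ωB97M-V/def2-TZVP: within that allowance; taken as it is, the barrier at M06-2X/def2-TZVP misses that at ωB97M-V/def2-TZVP by 0.2 kcal/mol; this step is itself among the 282 steps counted.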